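I write the step down: `n1(c2c([c:7]([Cl:6])ccc2)nn1)CC1CC1.c1cc[c:1]([O-:3])cc1>>[Cl-:6].c1[c:1](cccc1)[O:3][c:7]1cccc2n(nnc21)CC1CC1`. C7-O3 has to form. Cl6-C7 has to break. I read the drawing. C7 belongs to a six-membered carbon ring, and that ring is fused to a five-membered ring with three nitrogens. One of those nitrogens carries a cyclopropylmethyl group. In the phenoxide, O3 is bonded to C1 and bears the negative charge. In the products, O3 is bonded to both C1 and C7, and Cl6 is a chloride ion with the negative charge.

In kind, the step is an attack by an anion on a halogen-bearing aromatic carbon.

One saddle point lies between these two sides. How high is its barrier? Which kind of energy do I quote? From where do I count? I take these in turn.

I fix the convention now: the measure is gas-phase electronic energy, from the separate molecules, unless said otherwise. The origin of energies and structures is OrbMol v2, a neural network potential.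

I begin with the bare number. This step has a barrier of 3.3 kcal/mol, in electronic energy, above the isolated molecules. One starting conformer underlies the barrier.

Next comes free energy, and I need the low modes for it. The treatment after Grimme gives each vibration an entropy between that of a harmonic oscillator and that of a free rotor, closer to the rotor the softer the vibration, while zero-point energy and enthalpy stay harmonic. Now the step has a barrier of 16.5 kcal/mol, in free energy (low modes treated after Grimme, at 298 K and 1 atm), above the isolated molecules. In free energy, the barrier from the separate molecules stands 13.2 kcal/mol above its value in electronic energy.

Now the zero. The substrate and the phenoxide can stand apart, or they can form a pair in contact. Each arrangement gives its own zero. I take the pair. In bare terms, the step has a barrier of 25.2 kcal/mol, in electronic energy, above the complex of both partners. The electronic barrier is 21.9 kcal/mol higher from the complex of both partners than from the isolated molecules. I return to free energy for this zero, and the same saddle point has a barrier of 25.7 kcal/mol, in free energy, above the partners' complex.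

Where does the step lead? It has a -20.6 kcal/mol reaction energy, in electronic energy, between the two end minima, where the products lie together as one complex (a count from the complex of the reactants, not from the separate molecules). The potential was fitted to ωB97M-V with def2-TZVPD. To agree with DFT on steps of this kind, the energy of the saddle point was lowered by three tenths of a kcal/mol.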